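I start from the drawing, the way I start from any scheme: `F/C=[C:8](\[NH+:6]1CCCC1)[O-:4].[OH2:7]>>F/C=[C:8](\[N:6]1CCCC1)[OH:4].[OH2:7]`. On the left, N6 carries H6 and a formal plus charge, and O4 carries a formal minus charge. Both of these atoms hang on the same carbon, C8. The amine part is a saturated five-membered ring. Next to C8 stands a carbon with a fluorine on it, joined to C8 by a double bond. The other partner, `[OH2:7]`, is small: one oxygen, O7, with its hydrogens, H7 among them. On the right both formal charges are gone, O4 holds the former H7, and N6 is a neutral nitrogen. In this step, H6-O7 forms, O4-H7 forms, H6-N6 breaks and O7-H7 breaks. The oxygen O7 gives up one hydrogen and takes on another, so what leaves on the right, `O`, has the same composition as what came in.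

The step drawn here, read from left to right, is a proton transfer step of an addition of a nitrogen nucleophile to a heterocumulene (the proton moves in the zwitterion over one relay molecule).

I want one number for the climb, and the first thing to settle is which number. How high is the barrier of this step? How far does the figure move when the method changes and the structures stay the same? What does the surrounding medium do to it? And where does the step end?

The figure needs its terms spelled out: the level is ωB97M-V/def2-TZVP//B3LYP-D3(BJ)/ma-def2-SVP (with p functions on hydrogen) in a conductor-like polarizable continuum model of water, the energies are given in electronic energy and a barrier is counted from the separated molecules, unless something else is named; the geometries were optimised in that medium too. On those terms the step costs a 4.7 kcal/mol barrier in electronic energy above the separated molecules at ωB97M-V/def2-TZVP//B3LYP-D3(BJ)/ma-def2-SVP (with p functions on hydrogen) in a conductor-like polarizable continuum model of water.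

Now swap the method and keep the structures. The barrier in electronic energy above the separated molecules in a conductor-like polarizable continuum model of water, always with the saddle point and the minima on both sides as optimised at B3LYP-D3(BJ)/ma-def2-SVP (with p functions on hydrogen), comes to 3.6 kcal/mol at B3LYP-D3(BJ)/ma-def2-SVP (with p functions on hydrogen), 3.8 kcal/mol at M06-2X/def2-TZVP, 2.7 kcal/mol at PBE0-D3(BJ)/def2-TZVP, 5.9 kcal/mol at ωB97X-D/def2-TZVP and 4.7 kcal/mol at ωB97M-V/def2-TZVP.

The medium comes last, and the calculation has three of them. With the first, the barrier, counted from the separated molecules, rises by 10.7 kcal/mol on the way from the gas phase into a conductor-like polarizable continuum model of dichloromethane, at B3LYP-D3(BJ)/ma-def2-SVP (with p functions on hydrogen), both on the geometries optimised in a conductor-like polarizable continuum model of water, in electronic energy. With the second, the barrier, counted from the separated molecules, rises by 11.9 kcal/mol on the way from the gas phase into a conductor-like polarizable continuum model of acetonitrile, at B3LYP-D3(BJ)/ma-def2-SVP (with p functions on hydrogen), both on the geometries optimised in a conductor-like polarizable continuum model of water, in electronic energy. With the third, the barrier, counted from the separated molecules, rises by 12.1 kcal/mol on the way from the gas phase into a conductor-like polarizable continuum model of water, at B3LYP-D3(BJ)/ma-def2-SVP (with p functions on hydrogen), both on the geometries optimised in a conductor-like polarizable continuum model of water, in electronic energy.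

The step ends with a reaction energy of -2.6 kcal/mol in electronic energy between the minima at the two ends of the path at ωB97M-V/def2-TZVP//B3LYP-D3(BJ)/ma-def2-SVP (with p functions on hydrogen) in a conductor-like polarizable continuum model of water. The path shows a reaction energy of -1.7 kcal/mol in electronic energy between the minima at the two ends of the path at B3LYP-D3(BJ)/ma-def2-SVP (with p functions on hydrogen) in a conductor-like polarizable continuum model of water.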